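What could the forecaster see, and what not? The forecaster could see the drawn structures and the bonds that change, and it could see no number of the calculation. The drawing was this: `c1(OC)c(C(=O)/C=C/c2cc(cs2)Br)[c:6]([O-:7])c(c2occc12)OC.[CH3:3][Br:8]>>COc1c2ccoc2c(OC)[c:6]([O:7][CH3:3])c1C(/C=C/c1cc(Br)cs1)=O.[Br-:8]`.

The step is a halide displacement at carbon by an aryloxide.

What can be read off the drawing alone? On the left, O7 bears the formal negative charge and is bonded to the ring carbon C6, while C3 is a methyl carbon bonded to Br8. On the right, O7-C3 is a new bond, C3-Br8 is lost, and bromide carries the negative charge.

What would a barrier have to be built from? The forecaster reasoned that an anion and a polar neutral partner would first fall into an attractive well. The forecaster reasoned that the electronic saddle would then lie near the separated partners. It argued that counting free energy from separated molecules would add a penalty because two species would become one. The forecaster judged that O7 would be a poor nucleophile because its charge would spread into the ring and the neighbouring carbonyl. That should raise the saddle above that of a plain aryloxide.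

What about the two lengths? Bromide should be a good leaving group. The carbon-bromine bond should be stretched clearly beyond its normal length. The forming oxygen-carbon bond should stay well above its final length, and a stabilised nucleophile should make it slightly tighter.

The opening question is how high the barrier stands, and any answer needs a stated convention.

A neural network potential named OrbMol v2 yielded energies and structures.

Numbers mean gas-phase free energy (Grimme's treatment of low modes, 298 K, 1 atm), counted from the separate molecules, except where stated.

The computation yields a 19.3 kcal/mol barrier for this step. The blind guess of 15.0 kcal/mol for the barrier lay 4.3 kcal/mol too low. The path began from a single initial conformer.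

And how do the two sides of the drawn equation compare? Next comes a 3.3 kcal/mol reaction energy between the isolated, relaxed molecules of both sides.

How far has each bond changed at the transition state? Charges and Wiberg bond orders are from GFN2-xTB. The computed structure there has O7-C3 with a bond order of 0.33 at the saddle and C3-Br8 with a bond order of 0.57. There remains the bond joining O7 to the ring, with C6-O7 with a bond order of 1.32. The geometry around C3 has an angle O7-C3-Br8 of 177° in the transition structure.

Lengths need a reference before they can be judged. The bond that must break has its reference in C3-Br8 at 1.95 Å at the path's start. Set beside it is C3-Br8 at 2.38 Å in the transition structure. The forecast of 2.36 Å for C3-Br8 lay 0.02 Å too short.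

The bond that must form has its own reference, O7-C3 at 1.43 Å at the product end of the path. Against that stands O7-C3 at 2.00 Å at the transition state. The forecast of 2.02 Å for O7-C3 was 0.02 Å too long. The potential was trained to match ωB97M-V/def2-TZVPD. In a polar solvent, which stabilises the halide ion, such an alkylation as a rule runs downhill; the uphill reaction energy holds for the gas phase.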